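The reaction `C[C:8](=O)[OH:2].N[CH:5](N)O>>C[C:8](=O)[C:5](N)(N)O.[OH2:2]` asks for two bonds to be made, C5-C8 and H5-O2, and two to be broken, C5-H5 and C8-O2. In this step, as in every member of its class, a carbon-carbon bond forms, a hydrogen-oxygen bond forms, a carbon-hydrogen bond breaks and a carbon-oxygen bond breaks; the members are steps that start from two molecules, all from a public data set and recomputed here. Of a structure only the changing bonds, and which of them have an atom in common, decide on membership; 10 non-hydrogen atoms is the largest member's size. The first molecule, `C[C:8](=O)[OH:2]`, is acetic acid. Its carboxyl carbon C8 bears a methyl group, a carbonyl oxygen and the hydroxyl oxygen O2, and O2 carries one hydrogen of its own. The second molecule, `N[CH:5](N)O`, is diaminomethanol. Its single carbon C5 bears two amino groups, a hydroxyl group and H5, the only hydrogen on that carbon. The two reacting carbons stand on separate molecules as drawn. Each of the four named atoms trades one bonded partner for another: C5 trades H5 for C8, C8 trades O2 for C5, O2 trades C8 for H5, and H5 trades C5 for O2. At the saddle point these reacting atoms form a ring of four atoms. The new bond in `C[C:8](=O)[C:5](N)(N)O` is C5-C8, which makes C8 a ketone carbon bearing the methyl group and the carbonyl oxygen, and gives C5 an acyl group in the place of its hydrogen. The new bond H5-O2 stands in the second product, water, `[OH2:2]`, where O2 bears two hydrogens and no carbon. On geometries from B3LYP-D3(BJ)/def2-SVP throughout: electronic energies in the gas phase, with barriers from the separated molecules. At B3LYP-D3(BJ)/def2-SVP this step's barrier is 73.4 kcal/mol, at ωB97M-V/def2-TZVP 79.6 kcal/mol: a move by +6.2 kcal/mol. Of its class 72 steps are computed alike: for them that move has a median of +6.3 kcal/mol, and eight of ten lie between +4.5 kcal/mol and +8.4 kcal/mol: this step lies inside that span. The barrier at ωB97M-V/def2-TZVP of a next step computed alike is estimated by its barrier at B3LYP-D3(BJ)/def2-SVP with the class's median added, give or take 2.1 kcal/mol: in the class itself that held for eight of ten or more of the steps. Taken as it is, this step's barrier at B3LYP-D3(BJ)/def2-SVP misses the one at ωB97M-V/def2-TZVP by 6.2 kcal/mol; with the median added the sum reads 79.7 kcal/mol and misses by 0.1 kcal/mol: within the allowance. This step is itself among the 72 steps counted.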